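How far along its path does the saddle point of the step `O=[C:2]=[CH:9]Cl.C1CC([CH:8]=[O:4])C1>>O=[C:2]1[C@H:9](Cl)[C@@H:8](C2CCC2)[O:4]1` lie, and where does that place the step among the others of its class?

Two new bonds have to be made, C9-C8 and C2-O4, and nothing has to be broken outright. C9-C2 and C8-O4 are double bonds in the reactants, and each drops to a single bond in the product. As drawn, from left to right, this step is a [2+2] cycloaddition of a ketene with a carbonyl compound to a beta-lactone.

One reactant, `O=[C:2]=[CH:9]Cl`, is chloroketene. C2 is its central carbon, joined by one double bond to an unlabelled oxygen and by the other to C9. C9 carries one hydrogen and the chlorine atom. The other reactant, `C1CC([CH:8]=[O:4])C1`, is cyclobutanecarbaldehyde. C8 is the aldehyde carbon, double-bonded to O4, and it carries one hydrogen and the cyclobutyl group.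

C9 and C8 are the two carbons that meet in the new carbon-carbon bond, and the chlorine and the cyclobutyl group end up on these neighbouring atoms. C2 and O4 meet in the other new bond, which joins the central carbon of the ketene to the aldehyde oxygen.

The product `O=[C:2]1[O:4][C@H:8](C2CCC2)[C@H:9]1Cl` holds a lactone ring of four atoms. Going round that ring, one meets C2, C9, C8 and O4, and O4 is bonded back to C2. C2 remains a carbonyl carbon: it keeps its double bond to the unlabelled oxygen and has single bonds to C9 and O4. C9 has four single bonds in the product, to C2, C8, the chlorine and its hydrogen. C8 also has four, to C9, O4, the cyclobutyl group and its hydrogen. Both are stereocentres as drawn.

The chlorine thus sits directly on a reacting carbon, as does the cyclobutyl group, whose attached ring carbon lies next to C8. The bonds of the cyclobutane ring stand outside the list of bonds that change, and the hydrogens on C9 and C8 stay on their carbons. Every atom of the two reactants ends up in the one product molecule.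

Energies are electronic, at B3LYP-D3(BJ)/def2-SVP in the gas phase, counted from the complex of the two partners; how far a bond has come means the share made of its change in Wiberg bond order between the path's two ends. The barrier comes to 18.7 kcal/mol, the reaction energy to -30.3 kcal/mol. The saddle point in numbers: C9-C8 2.45 Å (bond order 0.25) and C2-O4 1.66 Å (bond order 0.54). 38%: so far, on the mean, the two forming bonds have come at the saddle point; over 342 steps of the class, computed alike, the median is 34%, and the middle eight tenths run from 29% to 41%: this step lies inside that span. Halved at the median of their reaction energies, -30.7 kcal/mol, these steps show a median of 32% at the saddle points of the more downhill half and of 36% in the other half: 4 points apart, the more downhill half the less far along, but step by step the tie is weak (a correlation of +0.33 between reaction energy and progress; under +0.50): in this class the two halves do not part clearly; this step is of the less downhill half. Three classes computed alike, in the order of their median reaction energies, each with that median and with the median of how far the bonds have come at its saddle points: 120 steps of the kind a 1,3-dipolar cycloaddition of an azomethine imine to an alkene: -37.5 kcal/mol, 31%; this step's own class, 342 steps: -30.7 kcal/mol, 34%; 409 steps of the kind a retro-hetero-Diels-Alder loss of carbon dioxide from a 3,6-dihydro-2-pyranone to a diene: -0.4 kcal/mol, 53%. On a next step of this step's class allow for 7 points to either side of the class's median: eight of ten or more of its steps lie within that.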